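`C[C:2]#[N+:3][N-:7][C:5](c1ccc(Cl)cc1)=[CH2:6]`

A methyl group sits on C2, and a para-chlorophenyl ring sits on C5, right next to the methylene end C6: `C[C:2]#[N+:3][N-:7][C:5](c1ccc(Cl)cc1)=[CH2:6]>>C[C:2]1=[N:3][N:7]=[C:5](c2ccc(Cl)cc2)[CH2:6]1`. The starting molecule is an open chain of five atoms with these groups on it. C2 is triply bonded to N3, which carries a formal plus charge. N3 is singly bonded to N7, which carries a formal minus charge. N7 is singly bonded to C5, and C5 is doubly bonded to the methylene carbon C6. C2 and C6 are the two ends of the chain, and at the start they have no bond to each other. In the reaction the ends meet and C2-C6 forms. In the same step C2-N3 goes from a triple to a double bond, C5-C6 drops to a single bond, and N7-C5 rises to a double bond. The product is a five-membered ring with two neighbouring nitrogens, and it carries formal charges on none of its atoms. C6 is now a ring methylene, with C2 on one side and C5 on the other. As drawn, this reaction is a 1,5-electrocyclisation of an N-vinyl nitrile imine; a card (the numbers of one class's reactions, counted together) of that class is counted over 36 such reactions that we have computed ourselves; all of them start from an N-vinyl nitrile imine with methyl on the nitrile carbon and a group on the vinyl carbon that bears nitrogen. Measured from the minimum at the reactant end of the path, every barrier here is an electronic energy at ωB97M-V/def2-TZVP//B3LYP-D3(BJ)/def2-SVP in the gas phase. The barriers on the card centre on a median of 14.4 kcal/mol and, for eight of ten, stay between 12.4 kcal/mol and 15.4 kcal/mol. On its own members, one left out at a time, the card's estimate errs by 0.9 kcal/mol on the mean and stays within two kcal/mol for 86% of them. For this reaction, left out of the count, the card says 14.4 kcal/mol. Computed for this reaction itself, the barrier is 14.0 kcal/mol. Of the card's barriers eight in ten fill a range, and this one lies inside it. The estimate stands 0.4 kcal/mol too high, which is smaller than the 0.9 kcal/mol that the card errs by on the mean. At the saddle point, in eight of ten of the card's reactions C2-C6 measures between 2.40 Å and 2.48 Å; the card's estimate is 2.42 Å, the calculated length 2.41 Å.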